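`N#[C:3][C:8](=[O:2])[CH:9]=O`

C8 of `N#[C:3][C:8](=[O:2])[CH:9]=O` is a ketone carbon with three neighbours: O2, doubly bonded; C3, the carbon of a cyano group; and C9, the carbon of a formyl group, which bears a doubly bonded oxygen. The step as drawn is `N#[C:3][C:8](=[O:2])[CH:9]=O>>[O+:2]#[C-:8].N#[C:3][CH:9]=O`. The steps classed with this one are steps that start from one molecule, taken from two public data sets and computed anew; they share one pattern of bonds with it: a carbon-carbon bond forms, two carbon-carbon bonds break and a carbon-oxygen double bond becomes a triple bond. The class takes in which changing bonds share an atom and leaves out all else in a structure; in size the members go up to 10 non-hydrogen atoms. The starting molecule is an open chain with no ring: the three carbons C3, C8 and C9 run in a row, with the nitrogen on C3 and the aldehyde oxygen on C9. C8 bears no hydrogen; the only hydrogen in the molecule sits on C9. Both carbon-carbon bonds at C8 are lost: C9-C8 breaks and C8-C3 breaks. C8-O2 goes from a double bond to a triple bond, and the pair departs as carbon monoxide, `[C-:8]#[O+:2]`, drawn with a formal negative charge on C8 and a formal positive charge on O2. C9-C3 forms, and the other product, `N#[C:3][CH:9]=O`, is formyl cyanide, with the cyano group now directly on the formyl carbon. At the saddle point, C3, C8 and C9 form a three-membered ring, and O2 lies outside it. Gas phase, electronic energies, barriers from the minimum at the reactant end of the path; the geometries come from B3LYP-D3(BJ)/def2-SVP. The barrier of this step: 56.0 kcal/mol at B3LYP/def2-SVP; 56.1 kcal/mol at B3LYP-D3(BJ)/def2-SVP; the move, +0.1 kcal/mol. In its class, 37 steps computed alike, the same change comes to -0.8 kcal/mol in the median and to between -1.5 kcal/mol and 0.0 kcal/mol in eight of ten: this step lies over the upper end of that span. The barrier at B3LYP/def2-SVP with the class's median added came within 0.8 kcal/mol of the barrier at B3LYP-D3(BJ)/def2-SVP in eight of ten or more of these steps: allow for as much on a next step of the class. Taken as it is, this step's barrier at B3LYP/def2-SVP misses the one at B3LYP-D3(BJ)/def2-SVP by 0.1 kcal/mol; the class's median added gives a sum of 55.2 kcal/mol, 0.9 kcal/mol away: outside the allowance; here the barrier at B3LYP/def2-SVP taken as it is lies nearer than the sum. This step is one of the 37 steps counted.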